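What has to happen to the bonds when this ylide meets this alkene, and what barrier does the step have?

Take the reaction as drawn, `C/[N+:2]([CH2-:5])=[CH:7]\C#N.CO/[CH:9]=[CH:4]/C>>CO[C@H:9]1[CH2:5][N:2](C)[C@H:7](C#N)[C@@H:4]1C`: two new bonds have to be made, C7-C4 and C5-C9, and C4-C9 and N2-C7 each drop to a single bond. The step drawn here, read from left to right, is a 1,3-dipolar cycloaddition of an azomethine ylide to an alkene.

Let us read the two partners one at a time. The ylide `[CH2-:5]/[N+:2](C)=[CH:7]/C#N` is a chain of three heavy atoms: C5, N2 and C7. C5 is a methylene end with two hydrogens and the formal negative charge. N2 carries the formal positive charge, a methyl group, a single bond to C5 and a double bond to C7. C7 bears one hydrogen and the cyano group, and across that double bond the cyano group stands on the same side as the methyl group on N2. The two ends of the chain, C5 and C7, are the atoms that take up the new bonds.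

The alkene `C/[CH:4]=[CH:9]/OC` has its two reacting atoms, C9 and C4, joined by the double bond. C9 bears one hydrogen and a methoxy group; C4 bears one hydrogen and a methyl group. These two groups stand trans across the double bond. C5 pairs with C9, the carbon with the methoxy group, and C7 pairs with C4, the carbon with the methyl group.

The product `CO[C@H:9]1[CH2:5][N:2](C)[C@H:7](C#N)[C@@H:4]1C` holds a new five-membered ring of C9, C5, N2, C7 and C4, and it carries no formal charges. N2 is now a neutral amine nitrogen that keeps its methyl group, and C9, C7 and C4 are drawn as stereocentres. The transition state of this step has the endo shape. Endo and exo go by the alkene's methyl group here, and not by its ether group.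

Gas phase, electronic energies, barriers from the separated molecules; the geometries come from B3LYP-D3(BJ)/def2-SVP. Between M06-2X/def2-TZVP and ωB97M-V/def2-TZVP this step's barrier moves by -0.6 kcal/mol: from 7.2 kcal/mol to 6.6 kcal/mol. The class's own record, 61 steps computed alike: a median move of -0.3 kcal/mol, eight of ten from -0.7 kcal/mol to 0.0 kcal/mol: this step lies inside that span. A small median move, -0.3 kcal/mol: what counts on a next step of this class computed alike is the allowance, 0.4 kcal/mol around the barrier at M06-2X/def2-TZVP with the median added: it held in eight of ten or more of these steps. For this step the sum is 6.9 kcal/mol and the barrier at ωB97M-V/def2-TZVP 6.6 kcal/mol: 0.3 kcal/mol apart, within the allowance; without the median added the miss is 0.6 kcal/mol; this step is one of the 61 steps counted.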